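I look at the drawing. `C[C:9](C)([C:3]#[CH:2])[O:5][S@:4](=O)c1cccc(F)c1>>C[C:9](C)=[C:3]=[CH:2][S:4](=O)(c1cccc(F)c1)=[O:5]`

C9 carries two methyl groups, the alkyne carbon C3 and the oxygen O5. C2 is the alkyne end and bears one hydrogen. O5 links C9 to S4, and S4 carries a second oxygen, a lone stretch of nothing else but a fluorophenyl ring. On the right, S4 sits on C2 and has two oxygens.

As drawn, from left to right, this step is a [2,3] rearrangement of a propargyl sulfinate to an allenyl sulfone.

I read the changes off both sides. C2-S4 forms. C9-O5 breaks. C3-C9 rises to a double bond. O5-S4 rises to a double bond. C2-C3 is drawn triple on the left and double on the right. At the saddle point the reacting atoms form a ring of five atoms: C2, C3, C9, O5 and S4.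

The saddle point and the minima on both sides were optimised at B3LYP-D3(BJ)/def2-SVP. I keep those geometries. Two questions stay open. How high is the barrier? How far does that number differ from level to level?

I fix the convention now. Energies are given in electronic energy at B3LYP-D3(BJ)/def2-SVP in the gas phase and a barrier is counted from the reactant at its lowest located minimum, unless something else is named.

The calculation gives a 29.9 kcal/mol barrier in electronic energy above the reactant at its lowest located minimum at B3LYP-D3(BJ)/def2-SVP in the gas phase. For the first single point I write down a 28.7 kcal/mol barrier in electronic energy above the reactant at its lowest located minimum at B3LYP/6-31G(d)//B3LYP-D3(BJ)/def2-SVP in the gas phase. The second single point yields a 27.1 kcal/mol barrier in electronic energy above the reactant at its lowest located minimum at B3LYP-D3(BJ)/6-31G(d)//B3LYP-D3(BJ)/def2-SVP in the gas phase. The third brings a 29.2 kcal/mol barrier in electronic energy above the reactant at its lowest located minimum at ωB97X-D/def2-TZVP//B3LYP-D3(BJ)/def2-SVP in the gas phase. The fourth brings a 30.5 kcal/mol barrier in electronic energy above the reactant at its lowest located minimum at ωB97M-V/def2-TZVP//B3LYP-D3(BJ)/def2-SVP in the gas phase.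

Now the other end of the path, in the same sequence. I begin with a reaction energy that comes to -1.9 kcal/mol in electronic energy between the reactant and the product, each at its lowest located minimum at B3LYP-D3(BJ)/def2-SVP in the gas phase. I note a reaction energy that comes to -4.6 kcal/mol in electronic energy between the reactant and the product, each at its lowest located minimum at B3LYP/6-31G(d)//B3LYP-D3(BJ)/def2-SVP in the gas phase. Then I have a reaction energy that comes to -8.3 kcal/mol in electronic energy between the reactant and the product, each at its lowest located minimum at B3LYP-D3(BJ)/6-31G(d)//B3LYP-D3(BJ)/def2-SVP in the gas phase. Next stands a reaction energy that comes to -17.6 kcal/mol in electronic energy between the reactant and the product, each at its lowest located minimum at ωB97X-D/def2-TZVP//B3LYP-D3(BJ)/def2-SVP in the gas phase. The last entry is a reaction energy that comes to -13.0 kcal/mol in electronic energy between the reactant and the product, each at its lowest located minimum at ωB97M-V/def2-TZVP//B3LYP-D3(BJ)/def2-SVP in the gas phase.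

How far does each barrier sit from the one at the geometry's own level? I go through the single points once more. First, in electronic energy in the gas phase, the change from B3LYP-D3(BJ)/def2-SVP to B3LYP/6-31G(d)//B3LYP-D3(BJ)/def2-SVP lowers the barrier, counted from the reactant at its lowest located minimum, by 1.2 kcal/mol. Second, in electronic energy in the gas phase, the change from B3LYP-D3(BJ)/def2-SVP to B3LYP-D3(BJ)/6-31G(d)//B3LYP-D3(BJ)/def2-SVP lowers the barrier, counted from the reactant at its lowest located minimum, by 2.8 kcal/mol. Third, in electronic energy in the gas phase, the change from B3LYP-D3(BJ)/def2-SVP to ωB97X-D/def2-TZVP//B3LYP-D3(BJ)/def2-SVP moves the barrier, counted from the reactant at its lowest located minimum, by 0.7 kcal/mol: the two values count as about the same. Fourth, in electronic energy in the gas phase, the change from B3LYP-D3(BJ)/def2-SVP to ωB97M-V/def2-TZVP//B3LYP-D3(BJ)/def2-SVP moves the barrier, counted from the reactant at its lowest located minimum, by 0.6 kcal/mol: the two values count as about the same.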